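Bonds to make and break in `C[N:4]([N:6]=[C:5]=O)[CH:2]=O>>C[N:4]1[C:5](=O)[N:6]1[CH:2]=O`: N4-C5 forms, C2-N6 forms, and N4-C2 breaks. That is the whole bookkeeping as drawn.

Reading the reactant `C[N:4]([N:6]=[C:5]=O)[CH:2]=O`: N4 carries a methyl group, the formyl carbon C2, and N6. N6 is the nitrogen end of an isocyanate group, doubly bonded to C5, which in turn is doubly bonded to oxygen. In the product `C[N:4]1[C:5](=O)[N:6]1[CH:2]=O` the formyl group sits on N6, and N4, C5 and N6 make a three-membered ring with the carbonyl oxygen still on C5. N6-C5 drops to a single bond. So the formyl group moves from one nitrogen to its neighbour while N4 closes onto the isocyanate carbon, all in the same step.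

At the saddle point the reacting atoms N4, C5, N6 and C2 form a ring of four atoms. The saddle point and the minima on both sides were optimised at B3LYP-D3(BJ)/def2-SVP in the gas phase. The other levels are single points on those structures.

Questions to carry along. How high is the barrier for a formyl shift coupled to closing a small ring? Where does the product end of the path lie against the reactant end? And how far do both numbers differ when the level is changed?

Convention for these notes: unless something else is named, an energy here is an electronic energy at B3LYP-D3(BJ)/def2-SVP in the gas phase, and a barrier is counted from the minimum at the reactant end of the path.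

Starting with the geometry's own level, the calculation finds a 63.0 kcal/mol barrier in electronic energy above the minimum at the reactant end of the path at B3LYP-D3(BJ)/def2-SVP in the gas phase. For the two ends of the path it comes with a reaction energy in electronic energy between the minima at the two ends of the path at B3LYP-D3(BJ)/def2-SVP in the gas phase that comes to 33.5 kcal/mol.

Next level by name, the one without the D3(BJ) label. Here the step has a 63.2 kcal/mol barrier in electronic energy above the minimum at the reactant end of the path at B3LYP/def2-SVP//B3LYP-D3(BJ)/def2-SVP in the gas phase. Set against the starting level, going from B3LYP-D3(BJ)/def2-SVP to B3LYP/def2-SVP//B3LYP-D3(BJ)/def2-SVP, in electronic energy in the gas phase, moves the barrier, counted from the minimum at the reactant end of the path, by 0.2 kcal/mol, which counts as about the same. The product side is described by a reaction energy in electronic energy between the minima at the two ends of the path at B3LYP/def2-SVP//B3LYP-D3(BJ)/def2-SVP in the gas phase that comes to 33.2 kcal/mol.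

Third level, differing in both parts of its name. The single points yield a 56.4 kcal/mol barrier in electronic energy above the minimum at the reactant end of the path at ωB97M-V/def2-TZVP//B3LYP-D3(BJ)/def2-SVP in the gas phase. The same single points lead to a reaction energy in electronic energy between the minima at the two ends of the path at ωB97M-V/def2-TZVP//B3LYP-D3(BJ)/def2-SVP in the gas phase that comes to 28.2 kcal/mol. For the barrier against the starting level, going from B3LYP-D3(BJ)/def2-SVP to ωB97M-V/def2-TZVP//B3LYP-D3(BJ)/def2-SVP, in electronic energy in the gas phase, lowers the barrier, counted from the minimum at the reactant end of the path, by 6.6 kcal/mol.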